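The step to be judged is this: `c1cc(C(F)(F)F)ccc1-c1[c:3](nc(N2CCN(CC2)c2c(C(F)(F)F)cccn2)[nH]1)[Cl:9].[NH:4]1CCCC1>>n1c(N2CCN(c3ncccc3C(F)(F)F)CC2)[nH]c([c:3]1[NH+:4]1CCCC1)-c1ccc(C(F)(F)F)cc1.[Cl-:9]`. The forecaster thought of charge: two neutral molecules would give a cation and a chloride, with no base to take the proton from N4. As drawn, the step is an attack of a neutral amine at a heteroaryl carbon that carries chlorine. In the drawing C3 carries Cl9 in the five-membered ring, and N4 of the pyrrolidine carries H4. The bond C3-N4 forms, C3-Cl9 breaks, and in the product H4 remains on N4.

What has to be known before any height can be guessed? First, what would ease that separation of charge? The forecaster reasoned that only the attraction between the developing ions would ease it. Second, how willing is the ring to be attacked? The forecaster judged the substrate a poor electrophile. It reasoned that the piperazinyl nitrogen on the ring would donate strongly, and that the pyridine-type ring nitrogen and the aryl ring with its trifluoromethyl group would offer only some help.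

What would the bonds look like at the saddle point? The forecaster expected a late transition state with chloride departing. It reasoned that the poor ring would need strong bonding from N4 for chloride to leave, and that C3-N4 should therefore be fairly advanced and C3-Cl9 stretched substantially. And what would the barrier have to pay for? The forecaster thought it would combine the loss of the ring's stabilisation, the charge separation and the entropy penalty of bringing two molecules together.

What is the barrier, then? The neural network potential OrbMol v2 gave the geometries and energies. Numbers mean gas-phase free energy (low modes treated after Grimme, at 298 K and 1 atm), measured from the separated molecules, where nothing else is named. The calculation arrives at a barrier that comes to 36.8 kcal/mol. The blind forecast of 52.0 kcal/mol for the barrier came out 15.2 kcal/mol too high. A single initial conformer stands behind the barrier.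

What does the saddle point look like? GFN2-xTB gave both the charges and the Wiberg bond orders. How has charge moved between the two molecules? The pyrrolidine has given up charge at the transition state, and the substrate has taken up charge at the transition state. The bonds come next: the computed structure shows a bond order of 0.49 for C3-N4 at the saddle, beside a bond order of 0.84 for C3-Cl9 and a bond order of 0.94 for N4-H4.

Those orders leave the distances to be asked about, and the new bond comes up for that question. The computed geometries have a C3-N4 distance of 1.44 Å in the path's last minimum, and C3-N4 measuring 1.80 Å in the transition structure. The guess of 1.65 Å for C3-N4 came out 0.15 Å too short.

And the bond that breaks? Next comes C3-Cl9 measuring 1.71 Å at the reactant end of the path, against C3-Cl9 measuring 1.86 Å at the transition state. The guess of 2.40 Å for C3-Cl9 ended up 0.54 Å too long. The potential aims to copy ωB97M-V in def2-TZVPD. The energy of the saddle point was lowered by three tenths of a kcal/mol, to agree with DFT on related steps.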